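`[CH:4]#[N+:6][NH-:3].C/[CH:5]=[N:9]/c1ccc(C(F)(F)F)cc1`

A methyl group sits on C5 and a benzene ring bearing a trifluoromethyl group sits on N9, while C4 and N3 each carry one hydrogen. N6 stands between C4 and N3, with a formal plus charge on N6 and a formal minus charge on N3. The reaction as drawn is `[CH:4]#[N+:6][NH-:3].C/[CH:5]=[N:9]/c1ccc(C(F)(F)F)cc1>>C[C@@H:5]1[NH:3][N:6]=[CH:4][N:9]1c1ccc(C(F)(F)F)cc1`. Partner A is `[CH:4]#[N+:6][NH-:3]`, which bears N3, C4 and N6, and partner B is `C/[CH:5]=[N:9]/c1ccc(C(F)(F)F)cc1`, which bears C5 and N9. The step drawn here, read from left to right, is a 1,3-dipolar cycloaddition of a nitrile imine to an imine.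

Which bonds have to change? C4-N9 and N3-C5 are new in the product, and they close a five-membered ring. N9-C5 drops to a single bond. C4-N6, a triple bond on the left, is drawn as a double bond on the right. C5 now has four different neighbours and is drawn as a stereocentre.

Does the path stop at an intermediate on its way to the ring? The path runs in one stage. Which of the two new bonds moves first? Along the path C4-N9 changes before N3-C5.

How long are these bonds at the saddle point? The optimised structure has lengths of 2.01 Å for C4-N9 and 2.50 Å for N3-C5 at the transition state. The product end of the path has C4-N9 at 1.40 Å at the product end of the path and N3-C5 at 1.47 Å.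

How far has each bond come by its order? Charges are IAO charges and bond orders are Wiberg bond orders in the IAO basis, at B3LYP-D3(BJ)/def2-SVP. The calculation finds C4-N9 with a bond order of 0.36 at the transition state and N3-C5 with a bond order of 0.14. Among the bonds already present, the same structure has C4-N6 with a bond order of 1.99 and N9-C5 with a bond order of 1.68. C4-N9 has made 33% of its change in bond order, and N3-C5 has made 14% of its change in bond order. Where does this point lie between the two ends? The transition state is early.

Which partner gives electrons as the ring takes shape? Partner B has given up 0.13 e of charge at the transition state, and partner A has taken up 0.13 e of charge at the transition state. Among the frontier orbitals, the gap from the HOMO of partner B to the LUMO of partner A at B3LYP-D3(BJ)/def2-SVP, 6.0 eV, is larger than the gap from the HOMO of partner A to the LUMO of partner B at B3LYP-D3(BJ)/def2-SVP, 5.1 eV.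

How high is the climb to this saddle point? Barriers are counted from the complex of the two partners; unless something else is named they are given in enthalpy, in the gas phase, at ωB97M-V/def2-TZVP//B3LYP-D3(BJ)/def2-SVP. The calculation arrives at an 11.0 kcal/mol barrier in enthalpy above the complex of the two partners at ωB97M-V/def2-TZVP//B3LYP-D3(BJ)/def2-SVP in the gas phase. And where does the step end? The path closes with a -52.6 kcal/mol reaction energy in enthalpy between the minima at the two ends of the path at ωB97M-V/def2-TZVP//B3LYP-D3(BJ)/def2-SVP in the gas phase.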